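`FC(F)CC[S@@H+:1][SiH2-:8]>>FC(F)CC[S:1][SiH3:8]`

`COc1cccc(CC[S@@H+:1][SiH2-:8])c1>>COc1cccc(CC[S:1][SiH3:8])c1`

Read from left to right, both reactions drawn here are of one class: each is a shift of a hydrogen from sulfur to silicon in the Lewis adduct of a silylene with a single thiol molecule, the second half of the insertion into the S-H bond, computed in the gas phase.

In the difluoromethyl member and the 3-methoxyphenyl member alike, the reacting core is the same: S1 carries a formal positive charge and bears H1, Si8 carries a formal negative charge and two hydrogens of its own, and S1 and Si8 are directly bonded. In both reactions Si8-H1 forms and S1-H1 breaks, and H1 ends on the neighbouring atom. Si8-S1 is drawn as a single bond on both sides of each reaction. The remaining substituent on S1 is in both cases a chain of two methylene carbons. The one group that is changed stands at the end of that chain. In the difluoromethyl member the chain ends in a carbon bearing two fluorine atoms and one hydrogen; in the 3-methoxyphenyl member it ends in a benzene ring, attached through a ring carbon that has the methoxy group in the meta position. This group sits on none of the reacting atoms and on no atom next to one: two methylene carbons lie between it and S1. Each product is a neutral molecule in which S1 joins the chain to Si8, a silyl group with three hydrogens, the former H1 among them.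

At 1.0 kcal/mol or less a gap counts as too close to call; the geometries come from B3LYP-D3(BJ)/def2-SVP for both kinds of energy, the harmonic frequencies from the same level; the level and the medium stay the same throughout: B3LYP-D3(BJ)/def2-SVP, in the gas phase; both members' barriers are counted from the reactant at its lowest located minimum; for the free energies every molecule counts as an ideal gas at 1 atm and 298.15 K. The difluoromethyl member comes to a barrier of 15.1 kcal/mol in electronic energy, the 3-methoxyphenyl member to one of 16.1 kcal/mol: the two lie 1.0 kcal/mol apart, too close to call. In free energy, the difluoromethyl member has a barrier of 12.9 kcal/mol and the 3-methoxyphenyl member one of 14.3 kcal/mol; between the two lies a gap of 1.4 kcal/mol, the difluoromethyl member being the lower. From electronic energy to free energy the difluoromethyl member's barrier moves by -2.2 kcal/mol and the 3-methoxyphenyl member's by -1.8 kcal/mol; with its sign, as the 3-methoxyphenyl member's barrier less the difluoromethyl member's, the gap reads +1.0 kcal/mol and then +1.4 kcal/mol: a move of 0.4 kcal/mol. Over 123 counted pairs, made of 117 reactions of this class, 2.3 kcal/mol is the median size of a barrier's move and 0.4 kcal/mol that of a gap's; eight of ten gaps move by 0.9 kcal/mol or less; of the 50 pairs whose gap is called in electronic energy, the order in free energy is the same in 41, the reverse in none and too close to call in 9; the class's count takes in this pair too. When a further pair of the class is taken up, the gap in electronic energy stands for the gap in free energy, give or take 0.9 kcal/mol in eight cases of ten; a single barrier is another matter: its median move, 2.3 kcal/mol, is at least twice the gap's, 0.4 kcal/mol; these numbers are on the change of the kind of energy alone, not on how true the harmonic treatment is. Here the gap moves by 0.4 kcal/mol, which is within the allowance of 0.9 kcal/mol; too close to call in electronic energy, the pair's order is called in free energy: the difluoromethyl member has the lower barrier.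

How often such an estimate holds was counted on some computed cases of the class; for further cases it may hold less often.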